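`COc1ccc([C:4](=[CH2:9])[CH2:6][O:3][S@@:8](C)=O)cc1`

The bond to make is C9-S8 and the bond to break is C6-O3, in `COc1ccc([C:4](=[CH2:9])[CH2:6][O:3][S@@:8](C)=O)cc1>>COc1ccc([C:4]([CH2:9][S@:8](C)(=O)=[O:3])=[CH2:6])cc1`. The step drawn here, read from left to right, is a [2,3] rearrangement of an allyl sulfinate to an allyl sulfone. Take the left side group by group, the way a chemist reads a starting material. S8 is the sulfur of the sulfinate: it carries a methyl group, one oxygen drawn double, and O3, and with those three different groups it is drawn as a stereocentre. O3 is the single link from that sulfur to the allyl part, where it is attached to the methylene C6. C6 is bonded to C4, the alkene carbon that also carries the aryl ring, a benzene ring with a methoxy group para to C4. C4 is double-bonded to C9, a bare methylene end with two hydrogens on it. C9 is the carbon that S8 has to pick up, and it lies two bonds from C6 through C4. C6-O3 breaks, which leaves O3 on sulfur alone, and O3-S8 gains double-bond character. C9-C4 drops to a single bond and C4-C6 rises to a double bond. At the saddle point the reacting atoms S8, O3, C6, C4 and C9 form a ring of five atoms. New in the product is the sulfone: S8 now bears C9, the methyl group and two alike oxygens drawn double, which ends its standing as a stereocentre, and C6 is now the methylene end of the alkene. Gas phase, electronic energies, barriers from the reactant at its lowest located minimum; the geometries come from B3LYP-D3(BJ)/def2-SVP. At B3LYP-D3(BJ)/def2-SVP this step's barrier is 35.6 kcal/mol, at ωB97M-V/def2-TZVP 35.7 kcal/mol: a move by +0.1 kcal/mol. Eight of ten of the 38 steps of its class computed alike show a move between -0.4 kcal/mol and +1.3 kcal/mol, with a median of +0.7 kcal/mol: this step lies inside that span. A median move of +0.7 kcal/mol is less than the scatter around it: the allowance counts for more than the median; for a next step computed alike expect the barrier at ωB97M-V/def2-TZVP within 1.1 kcal/mol of its barrier at B3LYP-D3(BJ)/def2-SVP plus the class's median: the sum lay that near in eight of ten or more of the steps counted. This step's own barriers, 35.6 kcal/mol at B3LYP-D3(BJ)/def2-SVP and 35.7 kcal/mol at ωB97M-V/def2-TZVP, differ by 0.1 kcal/mol; the class's median added gives a sum of 36.3 kcal/mol, 0.6 kcal/mol away: within the allowance; on this step the median added makes the miss larger, not smaller. This step does not belong to the 38 steps counted.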